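`C/[N:7]=[CH:4]/[CH-:3][N+:2]#[C:6]c1cccc([N+](=O)[O-])c1`

The bond to make is C6-N7, and the drawing has no bond to break outright: `C/[N:7]=[CH:4]/[CH-:3][N+:2]#[C:6]c1cccc([N+](=O)[O-])c1>>C[n:7]1[cH:4][cH:3][n:2][c:6]1-c1cccc([N+](=O)[O-])c1`. Read along the open chain of the reactant. The methyl group stands on N7, and N7 is double-bonded to C4. C4 is joined to C3, which carries the formal negative charge. C3 is joined to N2, which carries the formal positive charge, and N2 is triple-bonded to C6, which bears the nitrophenyl ring. Joining the two ends of that chain closes a ring, so N7 ends up bonded to both C4 and C6. The product is drawn with a five-membered ring and has no formal charge in that ring, while the nitro group stays untouched on the aryl ring. The step drawn here, read from left to right, is a ring closure of a C-imidoyl nitrile ylide to an imidazole.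

For a chemist planning around this step, the useful questions are plain. How high is the barrier to closing C6-N7? How much does that number depend on the level used? And what is the energy change over the whole step?

The saddle point and the minima on both sides were optimised at B3LYP-D3(BJ)/def2-SVP, and every other level here is a single point on those structures. Here the level is B3LYP-D3(BJ)/def2-SVP in the gas phase, energies are told in electronic energy and a barrier is measured from the reactant at its lowest located minimum, save where something else is named.

Start with a change of basis set alone. In electronic energy in the gas phase, the change from B3LYP-D3(BJ)/def2-SVP to B3LYP-D3(BJ)/6-31G(d)//B3LYP-D3(BJ)/def2-SVP moves the barrier, counted from the reactant at its lowest located minimum, by 0.5 kcal/mol: the two values count as about the same. Another basis set comes next, and in electronic energy in the gas phase, the change from B3LYP-D3(BJ)/def2-SVP to B3LYP-D3(BJ)/def2-TZVP//B3LYP-D3(BJ)/def2-SVP moves the barrier, counted from the reactant at its lowest located minimum, by 0.4 kcal/mol: the two values count as about the same. The remaining level differs in both functional and basis set, and in electronic energy in the gas phase, the change from B3LYP-D3(BJ)/def2-SVP to M06-2X/def2-TZVP//B3LYP-D3(BJ)/def2-SVP moves the barrier, counted from the reactant at its lowest located minimum, by 0.3 kcal/mol: the two values count as about the same.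

Now the barrier itself, in the same order of levels. Level after level on the same structures (the saddle point and the minima on both sides, from B3LYP-D3(BJ)/def2-SVP), the barrier in electronic energy above the reactant at its lowest located minimum in the gas phase reads 1.9 kcal/mol at B3LYP-D3(BJ)/def2-SVP, 2.4 kcal/mol at B3LYP-D3(BJ)/6-31G(d), 2.3 kcal/mol at B3LYP-D3(BJ)/def2-TZVP and 2.2 kcal/mol at M06-2X/def2-TZVP.

Now the energy of the whole step, from the open chain to the ring. On the optimised structures themselves, the calculation gives a reaction energy of -60.0 kcal/mol between the reactant and the product, each at its lowest located minimum, in electronic energy at B3LYP-D3(BJ)/def2-SVP in the gas phase. The next single point comes out with a reaction energy of -59.6 kcal/mol between the reactant and the product, each at its lowest located minimum, in electronic energy at B3LYP-D3(BJ)/6-31G(d)//B3LYP-D3(BJ)/def2-SVP in the gas phase. Another brings a reaction energy of -57.2 kcal/mol between the reactant and the product, each at its lowest located minimum, in electronic energy at B3LYP-D3(BJ)/def2-TZVP//B3LYP-D3(BJ)/def2-SVP in the gas phase. The remaining single point puts the step at a reaction energy of -65.8 kcal/mol between the reactant and the product, each at its lowest located minimum, in electronic energy at M06-2X/def2-TZVP//B3LYP-D3(BJ)/def2-SVP in the gas phase.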